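Exam question: for the ketene `O=C=CBr` and the aldehyde `COc1ccccc1C=O`, what barrier does each of the two lactone paths have, and in what do their transition states differ?

Both paths begin from these two molecules and make the same new connections. Written with labels for the trans lactone, the change is `O=[C:9]=[CH:1]Br.COc1ccccc1[CH:8]=[O:5]>>COc1ccccc1[C@@H:8]1[C@@H:1](Br)[C:9](=O)[O:5]1`. C1 is the ketene carbon that bears bromine and hydrogen, C9 is the ketene carbon that bears the carbonyl oxygen, C8 is the aldehyde carbon and O5 is the aldehyde oxygen. C1-C8 forms as a new bond, and C9-O5 forms as a new bond. C1-C9 drops to a single bond, and C8-O5 drops to a single bond. Each product holds a lactone ring of four atoms. The bromine stays on C1, and the aryl ring with its methoxy group stays on C8.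

The paths go by two names: the trans lactone path ends at `COc1ccccc1[C@H]1OC(=O)[C@@H]1Br`, and the cis lactone path ends at `COc1ccccc1[C@@H]1OC(=O)[C@@H]1Br`. For all that comes below on bonds and atoms, the charges are IAO charges and the bond orders are of Wiberg's kind, in the IAO basis, at B3LYP-D3(BJ)/def2-SVP. Three things stay open. How far have the new bonds come at each transition state? How high is each barrier? What differs between the two transition states?

Take the trans lactone first: how far have the two new bonds come, and which of them has come further? The two forming bonds have made 41% of their change in bond order on average at the transition state of the trans lactone path, and at the transition state of the trans lactone path, C9-O5 is further along than C1-C8. And on the way to the cis lactone? The two forming bonds have made 36% of their change in bond order on average at the transition state of the cis lactone path, and at the transition state of the cis lactone path, C1-C8 is less advanced than C9-O5.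

Energy comes next, and what follows is electronic energy at ωB97M-V/def2-TZVP on geometries from B3LYP-D3(BJ)/def2-SVP in the gas phase wherever nothing else is named, with each barrier counted from the separated molecules. How do the two sides of each reaction compare? The reaction energy in electronic energy between the separate, relaxed molecules of the two sides at ωB97M-V/def2-TZVP//B3LYP-D3(BJ)/def2-SVP in the gas phase on the cis lactone path, -35.6 kcal/mol, and that on the trans lactone path, -35.8 kcal/mol, are about the same. And the barriers of the two paths? From the cis lactone path to the trans lactone path the barrier in electronic energy above the separated molecules at ωB97M-V/def2-TZVP//B3LYP-D3(BJ)/def2-SVP in the gas phase goes down by 3.2 kcal/mol, from 17.9 kcal/mol to 14.7 kcal/mol. The trans lactone path is favoured over the cis lactone path, of the paths computed. A second pair of barriers stands beside these: the barrier in electronic energy above the separated molecules at B3LYP-D3(BJ)/def2-SVP in the gas phase on the trans lactone path, 8.0 kcal/mol, is lower than that on the cis lactone path, 11.8 kcal/mol.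

What remains is the comparison of the two transition states, one question at a time. Where along its path does each of them stand? The transition state of the trans lactone path is central, and the transition state of the cis lactone path is early. Now the reacting atoms. The two paths are about the same in the charge on C9 and the synchronicity, all at the transition state.

C8 carries the aryl ring and receives the new bond from C1. What charge does it have at each transition state? The charge on C8 at the transition state of the cis lactone path, 0.21 e, is more positive than that at the transition state of the trans lactone path, 0.17 e. C1 stands at the other end of that forming bond. The calculation has C1 with a charge of -0.40 e at the transition state of the trans lactone path, beside C1 with a charge of -0.38 e at the transition state of the cis lactone path.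

O5 is the atom that ends up in the ring as the partner of C9. What charge does it have on each path? The charge on O5 at the transition state of the cis lactone path, -0.37 e, is more negative than that at the transition state of the trans lactone path, -0.31 e. Does the charge on O5 go along with the barrier in this pair? In this pair the lower barrier in electronic energy above the separated molecules at ωB97M-V/def2-TZVP//B3LYP-D3(BJ)/def2-SVP in the gas phase goes with the less negative charge on O5 at the transition state.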